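`C=C[N:2]=[N+:5]=[N-:1].CN(C)/[CH:3]=[CH:7]/C#N`

Bonds to make: N2-C3 and N1-C7, in `C=C[N:2]=[N+:5]=[N-:1].CN(C)/[CH:3]=[CH:7]/C#N>>C=C[N:2]1[N:5]=[N:1][C@H:7](C#N)[C@H:3]1N(C)C`. The step drawn here, read from left to right, is a 1,3-dipolar cycloaddition of an azide to an alkene. C3 carries the dimethylamino group, C7 carries the cyano group, and N2 carries the vinyl group. As drawn, C3-C7 drops to a single bond and N2-N5 drops to a single bond. The product has a five-membered ring made of N2, N5, N1, C7 and C3.

At the saddle point the reacting atoms form a ring of five atoms. That saddle point and the minima on both sides were optimised at B3LYP-D3(BJ)/def2-SVP, in the gas phase. Every further level here is a single point on those structures. So, for later: how high is the barrier at each level? What reaction energy goes with each? And how far does each barrier lie from the one at the geometry's own level?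

Unless something else is named, barriers are counted from the separated molecules and given in electronic energy, in the gas phase, at B3LYP-D3(BJ)/def2-SVP. For the geometry's own level, the calculation gives a 14.7 kcal/mol barrier in electronic energy above the separated molecules at B3LYP-D3(BJ)/def2-SVP in the gas phase. The first single point yields a 20.4 kcal/mol barrier in electronic energy above the separated molecules at B3LYP/6-31G(d)//B3LYP-D3(BJ)/def2-SVP in the gas phase. Next in line stands an 18.9 kcal/mol barrier in electronic energy above the separated molecules at M06-2X/6-311+G(d,p)//B3LYP-D3(BJ)/def2-SVP in the gas phase. Then come two levels that differ in basis set. The first of this pair has an 18.8 kcal/mol barrier in electronic energy above the separated molecules at ωB97X-D/6-311+G(d,p)//B3LYP-D3(BJ)/def2-SVP in the gas phase. The second of the pair has a 22.2 kcal/mol barrier in electronic energy above the separated molecules at ωB97X-D/def2-TZVP//B3LYP-D3(BJ)/def2-SVP in the gas phase. The last single point comes out with a 19.8 kcal/mol barrier in electronic energy above the separated molecules at ωB97M-V/def2-TZVP//B3LYP-D3(BJ)/def2-SVP in the gas phase.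

Now the product side, in the same order. The geometry's own level carries a reaction energy of -14.3 kcal/mol in electronic energy between the separate, relaxed molecules of the two sides at B3LYP-D3(BJ)/def2-SVP in the gas phase. The first single point has a reaction energy of -8.5 kcal/mol in electronic energy between the separate, relaxed molecules of the two sides at B3LYP/6-31G(d)//B3LYP-D3(BJ)/def2-SVP in the gas phase. Next stands a reaction energy of -19.6 kcal/mol in electronic energy between the separate, relaxed molecules of the two sides at M06-2X/6-311+G(d,p)//B3LYP-D3(BJ)/def2-SVP in the gas phase. The pair starts with a reaction energy of -19.4 kcal/mol in electronic energy between the separate, relaxed molecules of the two sides at ωB97X-D/6-311+G(d,p)//B3LYP-D3(BJ)/def2-SVP in the gas phase. Its second member has a reaction energy of -16.0 kcal/mol in electronic energy between the separate, relaxed molecules of the two sides at ωB97X-D/def2-TZVP//B3LYP-D3(BJ)/def2-SVP in the gas phase. The last single point carries a reaction energy of -19.8 kcal/mol in electronic energy between the separate, relaxed molecules of the two sides at ωB97M-V/def2-TZVP//B3LYP-D3(BJ)/def2-SVP in the gas phase.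

Back to the barrier, now level by level against the geometry's own. Take the first single point again: going from B3LYP-D3(BJ)/def2-SVP to B3LYP/6-31G(d)//B3LYP-D3(BJ)/def2-SVP, in electronic energy in the gas phase, raises the barrier, counted from the separated molecules, by 5.7 kcal/mol. For the next one, going from B3LYP-D3(BJ)/def2-SVP to M06-2X/6-311+G(d,p)//B3LYP-D3(BJ)/def2-SVP, in electronic energy in the gas phase, raises the barrier, counted from the separated molecules, by 4.2 kcal/mol. On the first of the pair, going from B3LYP-D3(BJ)/def2-SVP to ωB97X-D/6-311+G(d,p)//B3LYP-D3(BJ)/def2-SVP, in electronic energy in the gas phase, raises the barrier, counted from the separated molecules, by 4.1 kcal/mol. On the second, going from B3LYP-D3(BJ)/def2-SVP to ωB97X-D/def2-TZVP//B3LYP-D3(BJ)/def2-SVP, in electronic energy in the gas phase, raises the barrier, counted from the separated molecules, by 7.5 kcal/mol. Finally, going from B3LYP-D3(BJ)/def2-SVP to ωB97M-V/def2-TZVP//B3LYP-D3(BJ)/def2-SVP, in electronic energy in the gas phase, raises the barrier, counted from the separated molecules, by 5.1 kcal/mol.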